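The diene `F[C:3]([CH:9]=[CH2:5])=[CH2:2]` is a chain of four carbons in the order C2, C3, C9, C5. Fluorine sits on C3, an internal carbon bonded to the methylene end C2, while C9 carries one hydrogen and is bonded to the methylene end C5. Neither methylene end bears the fluorine. The dienophile `O=C1N(C2CC2)C(=O)[CH:1]=[CH:7]1` is a five-membered ring that contains the double bond C1-C7. One carbonyl group stands on C1 and one on C7, and these two carbonyl groups are joined through the ring nitrogen, which carries a cyclopropyl group.

Joining the two molecules makes two new bonds, C5-C7 and C2-C1, and closes a six-membered ring. C9-C3 rises to a double bond, and C5-C9, C3-C2 and C7-C1 each drops to a single bond. The whole change is `F[C:3]([CH:9]=[CH2:5])=[CH2:2].O=C1N(C2CC2)C(=O)[CH:1]=[CH:7]1>>O=C1N(C2CC2)C(=O)[C@H:1]2[CH2:2][C:3](F)=[CH:9][CH2:5][C@@H:7]12`. The fluorine stays on C3 and the cyclopropyl group stays on the nitrogen. Both paths lead to the structure drawn as `O=C1[C@H]2CC(F)=CC[C@H]2C(=O)N1C1CC1`, and the same bonds change on each. At either transition state the reacting atoms form a ring of six atoms. The fork is therefore one of name: one path is exo, the other endo.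

What could tell these two paths apart, judging from the structures? On the endo approach the carbonyl groups of the dienophile would lie over the developing diene system, and that arrangement should lower the endo barrier. The exo approach would avoid contact between those carbonyl groups and the internal diene carbons, but the forecaster judged that this contact would carry a small penalty. The forecaster reasoned that the fluorine on C3 would lie where the endo carbonyl groups arrive, and that a mild repulsion with the carbonyl oxygens might erode the endo advantage. The forecaster expected that the endo path would have the lower barrier, and that these effects would trim its margin.

Barriers are counted from the separated molecules; unless something else is named they are given in electronic energy, in the gas phase, at ωB97M-V/def2-TZVP//B3LYP-D3(BJ)/def2-SVP. On the order of the two paths, the blind forecast that the endo path would have the lower barrier holds: the barrier in electronic energy above the separated molecules at ωB97M-V/def2-TZVP//B3LYP-D3(BJ)/def2-SVP in the gas phase on the exo path, 16.0 kcal/mol, is higher than that on the endo path, 13.1 kcal/mol. The blind forecast of 1.5 kcal/mol for the gap by which the endo path would lie below the other, both barriers taken in electronic energy above the separated molecules at ωB97M-V/def2-TZVP//B3LYP-D3(BJ)/def2-SVP in the gas phase, came out 1.4 kcal/mol too small, which counts as a hit. The endo path is favoured over the exo path, of the paths computed, and the barrier in electronic energy above the separated molecules at ωB97M-V/def2-TZVP//B3LYP-D3(BJ)/def2-SVP in the gas phase of the endo path lies 2.9 kcal/mol below that of the exo path.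

The transition states themselves come next. By bond order is meant the Wiberg bond order in the IAO basis, by charge the IAO charge, at B3LYP-D3(BJ)/def2-SVP. The transition state is early in both paths. The two forming bonds are the next thing to look at: at the exo transition state, C2-C1 and C5-C7 are about equally far along, and at the endo transition state, C2-C1 and C5-C7 are about equally far along. Set side by side, the two paths are about the same in the mean share of their change in bond order that the two forming bonds have made, the charge on C5, the charge on C2, the charge on C7, the charge on C1 and the synchronicity, all at the transition state. For the overall change, the reaction energy in electronic energy between the separate, relaxed molecules of the two sides at ωB97M-V/def2-TZVP//B3LYP-D3(BJ)/def2-SVP in the gas phase on the endo path, -50.2 kcal/mol, is lower than that on the exo path, -48.6 kcal/mol. A second pair of barriers completes the comparison: the barrier in electronic energy above the separated molecules at B3LYP-D3(BJ)/def2-SVP in the gas phase on the exo path, 9.5 kcal/mol, is higher than that on the endo path, 5.6 kcal/mol.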